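At the reactant end of the path no bond has started to change, and a chemist sees two separate molecules: the diazo compound `CC[CH:9]=[N+:5]=[N-:3]` and the alkene `CS[CH:7]=[CH2:6]`. The whole change, as drawn, is `CC[CH:9]=[N+:5]=[N-:3].CS[CH:7]=[CH2:6]>>CC[C@@H:9]1[N:5]=[N:3][CH2:6][C@H:7]1SC`. The step drawn here, read from left to right, is a 1,3-dipolar cycloaddition of a diazo compound to an alkene.

Take the diazo compound first. Its chain runs C9, N5, N3, with double bonds drawn along it, a formal plus charge on N5 and a formal minus charge on N3. C9 is the carbon end of that chain: besides N5 it carries one hydrogen and an ethyl group. N3 is the open end and bears nothing.

Now the alkene. C7 and C6 share the double bond. C6 is a methylene end with two hydrogens and no other group. C7 carries one hydrogen and a methylthio group, so the sulfur stands directly on a reacting carbon and its methyl stands one atom further out.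

Reading across the arrow, two bonds form. C9-C7 joins the carbon end of the diazo compound to the sulfur-bearing carbon of the alkene, and N3-C6 joins the open nitrogen end to the methylene end. C9-N5 drops to a single bond, and C7-C6 drops to a single bond. Nothing breaks outright: every pair of atoms joined on the left stays joined on the right. A double bond between N5 and N3 is drawn on both sides of the arrow, and the formal charges are gone from the right-hand side.

At the saddle point the reacting atoms form a ring of five atoms: C9, N5, N3, C6 and C7. In the product the ethyl group stands on C9 and the methylthio group on C7, so these two groups end up on neighbouring ring carbons, each of which keeps its one hydrogen. The drawing marks both C9 and C7 as stereocentres. C6 remains a methylene group, now bonded to N3.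

How far have C9-C7 and N3-C6 come at the saddle point?

Energies are electronic, at B3LYP-D3(BJ)/def2-SVP in the gas phase, counted from the complex of the two partners; how far a bond has come means the share made of its change in Wiberg bond order between the path's two ends. 19.1 kcal/mol is the barrier, -27.8 kcal/mol the reaction energy. The saddle point has C9-C7 at 2.21 Å (bond order 0.36) and N3-C6 at 2.29 Å (bond order 0.32). At the saddle point the two forming bonds have come 34% of their way on the mean; its class, 657 steps computed alike, has a median of 34%, with eight of ten from 27% to 39%: this step lies inside that span. Cut in two at their median reaction energy, -23.3 kcal/mol, these steps part so: the more downhill half has its saddle points at a median of 32%, the other half at 37%: in this class the bonds have come less far at the saddle points of the more downhill steps; this step is of the more downhill half. Three classes computed alike, in the order of their median reaction energies, each with that median and with the median of how far the bonds have come at its saddle points: 410 steps of the kind a 1,3-dipolar cycloaddition of a nitrile sulfide to an alkene: -33.6 kcal/mol, 27%; this step's own class, 657 steps: -23.3 kcal/mol, 34%; 46 steps of the kind a 1,3-shift of a silyl group from nitrogen to oxygen: +9.2 kcal/mol, 51%. For steps of this kind the more reliable ωB97M-V/def2-TZVP puts the reaction energy about 8 kcal/mol lower than B3LYP-D3(BJ)/def2-SVP does, which would make it about -36 kcal/mol for this step. At ωB97M-V/def2-TZVP the median reaction energy for this step's class would be about -31 kcal/mol in place of -23.3 kcal/mol. At ωB97M-V/def2-TZVP the median reaction energy for the 1,3-dipolar cycloaddition of a nitrile sulfide to an alkene would be about -44 kcal/mol in place of -33.6 kcal/mol.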